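In `O=C(C(F)(F)F)[C:7]#[N+:6][S-:9].c1coc([CH:8]=[O:3])n1>>O=C(C(F)(F)F)[C:7]1=[N:6][S:9][O:3][C@@H:8]1c1ncco1`, a trifluoroacetyl group sits on C7, the carbon end of the chain C7, N6, S9, and an oxazole ring sits on C8, the aldehyde carbon. The step drawn here, read from left to right, is a 1,3-dipolar cycloaddition of a nitrile sulfide to a carbonyl group. This way round is one of two ways in which these two partners could add; calculation alone does not settle which way such partners take in an experiment.

One reactant is the nitrile sulfide, in which C7 is triply bonded to N6. N6 carries a formal positive charge, and S9, the terminal atom, carries a formal negative charge. The trifluoroacetyl group on C7 is a ketone carbonyl whose other substituent is a trifluoromethyl group. The other reactant is an aldehyde, in which C8 is doubly bonded to O3. Its oxazole ring is attached through the ring carbon that lies between the ring oxygen and the ring nitrogen. The product is one molecule, built around a five-membered ring of C7, N6, S9, O3 and C8. Two bonds are new: C7-C8 joins the carbon end of the nitrile sulfide to the aldehyde carbon, and S9-O3 joins its sulfur end to the aldehyde oxygen. No bond breaks outright in the drawing. C8-O3 drops to a single bond. C7-N6, triple in the reactant, is a double bond in the product. N6 and S9 carry no formal charge in the product. C8 has four different substituents in the product and is drawn with one configuration.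

Geometries, harmonic frequencies and energies are all computed at B3LYP-D3(BJ)/def2-SVP in the gas phase; in this class two molecules become one; both reaction energies are differences between the separate, relaxed molecules of the two sides, product side less reactant side; 298.15 K, every species an ideal gas at 1 atm. In electronic energy the reaction energy is -20.3 kcal/mol, in free energy -3.3 kcal/mol: this step's correction comes to +17.0 kcal/mol. The entropy term alone comes to +15.0 kcal/mol: the product is one molecule where two moved and turned freely, and that motion is now vibration; the remaining +2.0 kcal/mol of the correction comes from zero-point energy and thermal enthalpy. Over all 22,021 computed steps in which two molecules become one, whatever their class, none larger than 28 non-hydrogen atoms, the median of the corrections is +18.1 kcal/mol and four in five fall between +16.1 kcal/mol and +19.7 kcal/mol; where no class is known, add 18.1 kcal/mol to the electronic reaction energy and keep a margin of 2.0 kcal/mol. The margin is too narrow for some kinds of joining, though, whose correction is only about 15 kcal/mol. In this class by itself 63 steps are counted: a median correction of +17.1 kcal/mol, with four in five from +15.7 kcal/mol to +18.1 kcal/mol; this step's own correction lies inside that range. Knowing the class sharpens the estimate: add 17.1 kcal/mol to the electronic reaction energy of a further step to reach the one in free energy, margin 1.4 kcal/mol, as far as that range reaches from the median; a margin here is on the correction alone, not on the reaction energy's own accuracy. For this step the count of molecules alone leads to -2.2 kcal/mol, the calculation to -3.3 kcal/mol: a gap of 1.1 kcal/mol, inside the count's margin of 2.0 kcal/mol. Worked with the class's median, -20.3 kcal/mol plus 17.1 kcal/mol comes to -3.2 kcal/mol, 0.1 kcal/mol from the computed -3.3 kcal/mol, inside the class's margin of 1.4 kcal/mol; here the class's rule comes nearer. For steps much like this one the more reliable ωB97M-V/def2-TZVP puts the electronic reaction energy about 13 kcal/mol lower than B3LYP-D3(BJ)/def2-SVP does, which would make it about -33 kcal/mol for this step.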